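`CC[C:4](=[O:6])/[C:8](C)=[C:9](/C)[O:1][SiH:3](C)C`

The bond to be made is O6-Si3 and the bond to be broken is O1-Si3 in `CC[C:4](=[O:6])/[C:8](C)=[C:9](/C)[O:1][SiH:3](C)C>>CC/[C:4]([O:6][SiH:3](C)C)=[C:8](\C)[C:9](C)=[O:1]`. O6-Si3 forms and O1-Si3 breaks, so the silicon group changes oxygen atoms in this reaction as drawn.

Read the left side starting at O1. This oxygen is singly bonded to C9 and carries Si3, and Si3 bears one hydrogen and two methyl groups. C9 also bears a methyl group and is joined by a double bond to C8. C8 bears a methyl group of its own and is singly bonded to C4. C4 is the carbonyl carbon of a ketone: O6 is its oxygen, and an ethyl group is its other substituent. So O1, C9, C8, C4 and O6 form one open chain with an oxygen at each end, and Si3 starts on one end and finishes on the other.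

Now walk along that chain. C9-O1 rises to a double bond, and O6-C4 drops to a single bond. C4-C8 rises to a double bond, and C8-C9 drops to a single bond. The ketone now stands at C9, next to its methyl group, while C4 holds the ethyl group and the oxygen that carries silicon. The three carbon substituents stay on their carbons, and silicon keeps its hydrogen and both methyl groups. The right side is therefore again a ketone joined to a carbon-carbon double bond that carries a silicon-bearing oxygen, with the ethyl and methyl ends of the chain trading roles.

How high is the barrier for this transfer of Si3 from O1 to O6?

Energies are electronic, at B3LYP-D3(BJ)/def2-SVP; the barrier is counted from the minimum at the reactant end of the path; each number in a solvent rests on single points at the gas-phase geometries and is set against the gas phase; 0.5 kcal/mol or less counts as about the same. For the transfer the calculation finds a barrier of 5.4 kcal/mol in the gas phase. The conductor-like model lowers the barrier by 0.9 kcal/mol in acetonitrile and lowers it by 0.5 kcal/mol in toluene: the second counts as about the same as in the gas phase. SMD lowers the barrier by 1.3 kcal/mol in acetonitrile and lowers it by 0.6 kcal/mol in toluene. Which of the two continuum models is used, the conductor-like one or SMD, moves the barrier by no more than 0.5 kcal/mol for either solvent. Charges are IAO charges.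

The labelled atoms are the oxygens O1 and O6, the silicon Si3 and the chain carbons C4, C8 and C9; at them O6-Si3 forms, O1-Si3 breaks, C4-C8 and C9-O1 rise to double bonds, and O6-C4 and C8-C9 drop to single bonds.

At the transition state the labelled atoms bear about as much charge, signs aside, as at the reactant end of the path. In every 100 steps computed alike whose labelled atoms bear about as much charge, signs aside, at the transition state, acetonitrile in the conductor-like model lowers the barrier in 51, raises it in 16 and leaves it about the same in 33: this step belongs to the 51 with the lower barrier; in SMD acetonitrile lowers this step's barrier.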